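`C[CH:4]=[N+:1]=[N-:8].CS/[CH:2]=[CH:3]/C`

Start with the ring of five atoms in which the bonds change: C4, N1, N8, C2 and C3. You have the reaction in front of you as drawn, labels and all: `C[CH:4]=[N+:1]=[N-:8].CS/[CH:2]=[CH:3]/C>>CS[C@@H:2]1[N:8]=[N:1][C@@H:4](C)[C@H:3]1C`. As drawn, from left to right, this step is a 1,3-dipolar cycloaddition of a diazo compound to an alkene.

Read the left side with me. In the diazo compound, C4 carries a methyl group and one hydrogen, and it is joined to N1, which is joined to N8. N1 is drawn with a plus sign and N8 with a minus sign. In the alkene, C2 carries the methylthio group, C3 carries a methyl group, each has one hydrogen, and the two substituents are drawn trans across the double bond.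

Now read the right side. C4 is joined to C3 and N8 is joined to C2, so a ring closes, and you can walk round it from C2 through N8, N1, C4 and C3 back to C2. Two bonds form, C4-C3 and N8-C2. C4-N1 drops to a single bond, and so does C3-C2. Between N1 and N8 you see a double bond drawn on both sides, and both signs are gone. The product has three stereocentres drawn, at C2, C3 and C4, and the methylthio group stays on C2 while the methyl groups stay on C3 and C4.

Two conventions for everything that comes now. The setting, unless another is named: electronic energy, B3LYP-D3(BJ)/def2-SVP, the gas phase, with a barrier measured from the complex of the two partners. By bond order is meant the Wiberg bond order in the IAO basis, by charge the IAO charge.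

Put your eye on the pair C4 and C3, and on the pair N8 and C2. 26% of the way along the stretch of the path in which the bonds change, the electronic energy at B3LYP-D3(BJ)/def2-SVP in the gas phase lies 16.4 kcal/mol above the complex of the two partners; C4-C3 measures 2.34 Å (bond order 0.23), N8-C2 measures 2.44 Å (0.18).

Where does the transition state lie? The transition state comes at 36% of the stretch of the path in which the bonds change. How high does it stand? The climb comes out as a 17.7 kcal/mol barrier at B3LYP-D3(BJ)/def2-SVP in the gas phase, in electronic energy, above the complex of the two partners. Right beside it, you have a 19.6 kcal/mol barrier at ωB97M-V/def2-TZVP//B3LYP-D3(BJ)/def2-SVP in the gas phase, in electronic energy, above the complex of the two partners. And how far have the bond changes come at that point? Judged by how far the bond changes have come at the transition state, 32% on average (under 40% early, over 60% late), the transition state is early; the per cent of the stretch says where it lies on the way, which is another measure. The path has a single stage.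

Keep your eye on the same two pairs of atoms, C4 with C3 and N8 with C2. 77% of the way along the stretch of the path in which the bonds change, the electronic energy at B3LYP-D3(BJ)/def2-SVP in the gas phase lies 5.9 kcal/mol below the complex of the two partners; C4-C3 measures 1.71 Å (bond order 0.88), N8-C2 measures 1.96 Å (0.70). At 77% of that stretch the path is not yet at its end: the energy there lies 21.9 kcal/mol above the minimum at the product end of the path. For the step you have a reaction energy of -27.8 kcal/mol at B3LYP-D3(BJ)/def2-SVP in the gas phase, in electronic energy, between the minima at the two ends of the path. With the geometries unchanged, a better level, ωB97M-V/def2-TZVP, gives this step a reaction energy of -36.1 kcal/mol.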